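The reaction is `C=[C:8]=[CH:2]O[C:9](N)=[CH2:6].[H][H]>>C=[CH:8][CH:2]1O[C:9]1(N)[CH3:6]`. In the organic reactant `C=[C:8]=[CH:2]O[C:9](N)=[CH2:6]` an ether oxygen links two unsaturated units. On one side stands C2, which is the inner end of a chain of three carbons with two cumulated double bonds, and C8 is the central carbon of that chain. On the other side stands C9, which carries the amino group and a double bond to the terminal methylene carbon C6. The second reactant is the hydrogen molecule made of Ha and Hb. In the product `C=[CH:8][CH:2]1O[C:9]1(N)[CH3:6]` C2, the oxygen and C9 make a ring of three atoms, C9 carries a methyl group beside the amino group, and C2 carries a vinyl group. Three bonds form and one breaks. Ha-Hb breaks. C6-Hb forms, C8-Ha forms, and C9-C2 forms across the oxygen. C2-C8 drops to a single bond, and C9-C6 drops to a single bond. At the saddle point the reacting atoms make a ring of six atoms.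

From the structures alone the forecaster reasoned that the hydrogen molecule should resist splitting where neither a metal nor a strong pair of acid and base is at hand. It reasoned that the two accepting carbons stand apart, so the hydrogen molecule would have to stretch a great deal. The forecaster thought that the small ring of the product and the lost conjugation would add to the cost, so it expected a very high barrier. The forecaster argued that the bond between the hydrogens would have to be all but gone before the bonds from carbon to hydrogen could take shape, so Ha-Hb should change before C6-Hb. With a strong bond to break and a small ring to close, the transition state was expected to lie late. The forecaster pictured the hydrogens settling first and the ring closing only afterwards, so the path would run in two stages through its single saddle point.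

Two conventions are needed to follow the path: energies are given in electronic energy at B3LYP-D3(BJ)/def2-SVP in the gas phase, unless something else is named, and a barrier is counted from the complex of the two partners, and the bond orders are of Wiberg's kind, in the IAO basis and the charges are IAO charges. The place to start is the distance of each hydrogen from its carbon and the distance across the oxygen. In the calculation, 2% into the stretch of the path in which the bonds change, the electronic energy at B3LYP-D3(BJ)/def2-SVP in the gas phase stands at 25.8 kcal/mol above the complex of the two partners; C6-Hb is 1.96 Å long (bond order 0.06), C8-Ha is 2.05 Å long (0.04), C9-C2 is 2.14 Å long (0.05), Ha-Hb is 0.80 Å long (0.91). The top of the path is a barrier in electronic energy above the complex of the two partners at B3LYP-D3(BJ)/def2-SVP in the gas phase that comes to 42.8 kcal/mol; the second level, on the same geometry, yields a barrier in electronic energy above the complex of the two partners at ωB97M-V/def2-TZVP//B3LYP-D3(BJ)/def2-SVP in the gas phase that comes to 49.1 kcal/mol. On the height, the blind forecast of 62.0 kcal/mol for the barrier in electronic energy above the complex of the two partners at B3LYP-D3(BJ)/def2-SVP in the gas phase was 19.2 kcal/mol too high. Where does the saddle point lie? The transition state comes at 36% of the stretch of the path in which the bonds change. The blind forecast that the transition state would be late does not hold: judged by how far the bond changes have come, the transition state is early.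

Beyond the top, the thing to look at is the closing ring next to the two hydrogens on their carbons. There, 76% into the stretch of the path in which the bonds change, the electronic energy at B3LYP-D3(BJ)/def2-SVP in the gas phase stands at 4.6 kcal/mol above the complex of the two partners; C6-Hb is 1.12 Å long (bond order 0.92), C8-Ha is 1.09 Å long (0.89), C9-C2 is 1.93 Å long (0.65), Ha-Hb is 1.60 Å long (0.02). How do the two bonds from carbon to hydrogen relate? The computed path shows that along the path C6-Hb and C8-Ha change together. As for the splitting of the hydrogen molecule, the blind forecast that Ha-Hb would change before C6-Hb along the path stays open: the calculation does not settle it. Now the shape of the whole path: the forecast that the path would run in two stages does not hold: along the path the bonds change in one stage.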